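Which groups sit on or next to the reacting atoms in `C[C:8](=[O:6])[CH:10]=[C:9]=[O:3].CS[C:7]#[C:2]C>>CS[c:7]1[c:9](=[O:3])[cH:10][c:8](C)[o:6][c:2]1C`?

As drawn, from left to right, this step is a [4+2] cycloaddition of an alpha-oxoketene with an alkyne to a 4H-pyran-4-one.

The alpha-oxoketene carries a methyl group on its carbonyl carbon C8, whose oxygen is O6, and one hydrogen on C10, the atom next to the ketene carbon C9. The alkyne has two different ends: a methylthio group sits on C7 and a methyl group on C2.

Which bonds are new on the product side? Two bonds form. O6-C2 joins the carbonyl oxygen to the alkyne carbon with the methyl group, and C9-C7 joins the ketene carbon to the alkyne carbon with the methylthio group. No bond breaks.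

What becomes of the multiple bonds? C2-C7, drawn as a triple bond among the reactants, is a double bond in the product. O6-C8 drops to a single bond, and so does C10-C9. C8-C10 rises to a double bond.

What stands on the product side? One molecule stands there, built on a six-membered ring of five carbons and one oxygen. In that molecule C9 is a ring carbonyl carbon bearing O3, and its new neighbour C7 brings the methylthio group into the position beside it.

Both reaction energies are taken between the separate, relaxed molecules of the two sides, the reactant side's energy being taken off the product side's; everything here is at B3LYP-D3(BJ)/def2-SVP in the gas phase, the geometries and harmonic frequencies too; throughout this class two molecules become one.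

In electronic energy the reaction energy is -63.6 kcal/mol, with zero-point energy -58.3 kcal/mol: this step's correction comes to +5.3 kcal/mol.

Joining two molecules into one turns part of their free motion into vibrations; each vibration holds zero-point energy even at absolute zero, and the product side carries more of that energy.

Over 22,029 computed steps of every class in which two molecules become one (up to 28 non-hydrogen atoms), the median correction is +4.5 kcal/mol, four in five from +3.4 kcal/mol to +5.6 kcal/mol; for a step whose class is not counted, that gives: electronic reaction energy plus 4.5 kcal/mol, margin 1.1 kcal/mol. That margin comes from the classes counted, most of them cycloadditions, and holds less often outside them.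

+5.6 kcal/mol is the median correction of 277 counted steps of this one class; four in five of them lie from +5.1 kcal/mol to +6.2 kcal/mol; this step lies inside that range.

On a further step of the class the estimate of the reaction energy with zero-point energy is its electronic reaction energy plus 5.6 kcal/mol, give or take 0.6 kcal/mol, that range's farthest reach from its median; both margins are on the correction between the two kinds of energy, neither on the level's own error.

For this step the count of molecules alone leads to -59.1 kcal/mol, the calculation to -58.3 kcal/mol: a gap of 0.8 kcal/mol, inside the count's margin of 1.1 kcal/mol.

With the class known, -63.6 kcal/mol plus 5.6 kcal/mol comes to -58.0 kcal/mol, which leaves 0.3 kcal/mol to the computed -58.3 kcal/mol, inside the class's margin of 0.6 kcal/mol; the nearer estimate is the class's.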